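Let us start with what stands on the board. The reactant is `N=C=NC(=O)O`, with labels `N=[C:9]=[N:6][C:7](=O)[OH:1]`. C7 is a carboxyl carbon: it carries the hydroxyl oxygen O1, a doubly bonded oxygen, and N6. N6 in turn is doubly bonded to C9, and C9 is doubly bonded on its other side to a terminal nitrogen that bears a hydrogen. The product is `[H]/N=[C:9](\[OH:1])[N:6]=[C:7]=O`. There the hydroxyl group sits on C9, and C7 is left with a double bond to N6 and a double bond to its remaining oxygen.

So we can list what has to happen. O1-C9 forms. C7-O1 breaks. N6-C9 drops to a single bond, and C7-N6 rises to a double bond. The atoms O1, C7, N6 and C9 make up the ring of four atoms at the transition state, with the hydroxyl group passing from one carbon to the other across the nitrogen between them.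

What would one expect from the drawing alone? The forecaster reasoned that a ring this small would be costly to pass through. It reasoned that the cost should be eased by the lone pairs on the migrating oxygen, and that the unsaturation of both carbons should help as well. The forecaster pictured C9 as an electrophilic carbon that O1 could begin to bind while still attached to C7. The forecaster therefore expected the new bond to run ahead, and expected the old one to loosen only afterwards. The forecaster judged the exchange of one cumulated system for another to be close to thermoneutral, so the saddle point should sit near the middle of the path. It also expected a single pass over one hill, with no separate forming and breaking episodes.

Now we walk the path. Two conventions, once each: what follows is electronic energy at B3LYP-D3(BJ)/def2-SVP in the gas phase wherever nothing else is named, with each barrier counted from the minimum at the reactant end of the path; and by bond order is meant the Wiberg bond order in the IAO basis, by charge the IAO charge.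

The place to look is the top, where the oxygen sits between its two carbons: at 49% of the stretch of the path in which the bonds change the electronic energy at B3LYP-D3(BJ)/def2-SVP in the gas phase is 39.0 kcal/mol above the minimum at the reactant end of the path, with O1-C9 at 1.76 Å (bond order 0.48), C7-O1 at 1.70 Å (0.52). Where is the saddle point itself? In the calculation, the transition state lies at 49% of the stretch of the path in which the bonds change. As to that location, the blind forecast that the transition state would be central holds: judged by how far the bond changes have come, the transition state is central.

How high is the hill? For the climb the calculation gives a barrier in electronic energy above the minimum at the reactant end of the path at B3LYP-D3(BJ)/def2-SVP in the gas phase that comes to 39.0 kcal/mol. A single-point energy on the same geometry yields a barrier in electronic energy above the minimum at the reactant end of the path at ωB97M-V/def2-TZVP//B3LYP-D3(BJ)/def2-SVP in the gas phase that comes to 37.6 kcal/mol. On the height, then: the blind forecast of 38.0 kcal/mol for the barrier in electronic energy above the minimum at the reactant end of the path at B3LYP-D3(BJ)/def2-SVP in the gas phase came out 1.0 kcal/mol too low, which counts as a hit.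

What about the sequence of the two oxygen bonds? Here we have the midpoints of each: O1-C9 reaches half of its change at 52% of the stretch of the path in which the bonds change, and C7-O1 reaches half of its change at 48% of that stretch. The blind forecast that O1-C9 would change before C7-O1 along the path stays open: the calculation does not settle it.

Next we go on toward the product end and look again at where O1 stands relative to its two carbons. There, at 97% of the stretch of the path in which the bonds change the electronic energy at B3LYP-D3(BJ)/def2-SVP in the gas phase is 13.2 kcal/mol above the minimum at the reactant end of the path, with O1-C9 at 1.40 Å (bond order 0.96), C7-O1 at 2.18 Å (0.05).

That leaves the form of the profile as a whole, and here the blind forecast that the path would run in one stage holds: the path runs in one stage.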